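Bonds to make and take down in `C/[N:3]=[N+:8](\C)[N-:7]C(=O)C(F)(F)F.C/[CH:6]=[CH:9]\C>>C[N:3]1[N:8](C)[N:7](C(=O)C(F)(F)F)[C@H:9](C)[C@@H:6]1C`: N3-C6 and N7-C9 form, N3-N8 drops to a single bond, and C6-C9 drops to a single bond. No bond is lost outright as drawn. N8-N7 is drawn single on both sides.

Read the left-hand molecule along its chain of three nitrogens. N3 carries a methyl group and is double-bonded to N8. N8 carries another methyl group and the formal positive charge. N7 carries the formal negative charge and the trifluoroacetyl group, attached through the carbonyl carbon. N3 and N7 are the two ends of the chain.

The other molecule is the alkene `C/[CH:6]=[CH:9]\C`, with one methyl group on each of C6 and C9, both on the same side of the double bond as drawn. Each end of the nitrogen chain takes one alkene carbon: N3 pairs with C6, and N7 pairs with C9.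

Now walk round the product. It has a ring of five atoms, in the sequence N3, N8, N7, C9, C6, and back to N3. All three ring nitrogens are drawn with three single bonds each, and the formal charges of the chain are gone. C6 and C9 are now stereocentres, each with four single bonds.

The step runs through one saddle point, where the reacting atoms form a ring of five atoms, and its shape is endo. How high does that saddle point stand?

Energies are electronic, at B3LYP-D3(BJ)/def2-SVP; the barrier is counted from the complex of the two partners; each number in a solvent rests on single points at the gas-phase geometries and is set against the gas phase; 0.5 kcal/mol or less counts as about the same.

For this step the calculation gives a barrier of 12.8 kcal/mol in the gas phase.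

C6 and C9 each keep one methyl group and one hydrogen in the product.

For acetonitrile, the conductor-like model raises the barrier by 1.6 kcal/mol; SMD raises it by 1.6 kcal/mol.

N3 and N8 each keep their methyl group as well.

For toluene, the conductor-like model raises the barrier by 0.8 kcal/mol; SMD raises it by 0.4 kcal/mol: the second counts as about the same as in the gas phase.

N7 keeps the trifluoroacetyl group on both sides of the reaction.

Acetonitrile leaves the barrier 0.8 kcal/mol above where toluene leaves it, both in the conductor-like model.

The charges are IAO charges.

The labelled atoms are N3, N8 and N7 of the nitrogen chain and C6 and C9 of the alkene; at them N3-C6 and N7-C9 form, and N3-N8 and C6-C9 drop to a single bond.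

At the transition state the labelled atoms bear 0.34 e less charge, signs aside, than at the reactant end of the path.

In every 100 steps computed alike whose labelled atoms bear over 0.10 e less charge, signs aside, at the transition state, acetonitrile in the conductor-like model lowers the barrier in 31, raises it in 34 and leaves it about the same in 35: this step belongs to the 34 with the higher barrier; in SMD acetonitrile raises this step's barrier.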